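`CC[C:6](=O)[N:1](C)/[CH:4]=[N:9]/C1CCC1`

When the group on N9 changes from cyclobutyl to 1,3-dioxolan-2-yl, what happens to the barrier for carrying a propanoyl group from one nitrogen to the other? Let us put the cyclobutyl member on the board: `CC[C:6](=O)[N:1](C)/[CH:4]=[N:9]/C1CCC1>>CC[C:6](=O)[N:9](C1CCC1)/[CH:4]=[N:1]/C`. We read the drawing slowly. C6, the carbonyl carbon, starts on N1, and N1 also carries a methyl group and C4. N9 is joined to C4 by a double bond and holds the varied group. In the product C6 sits on N9, so C6-N9 forms and C6-N1 breaks. N1-C4 rises to a double bond, and C4-N9 drops to a single bond.

The second member is `CC[C:6](=O)[N:1](C)/[CH:4]=[N:9]/C1OCCO1`. The cyclobutyl ring has four carbons. The new ring has five atoms, two of them oxygen, and the carbon that carries the nitrogen stands between the two oxygens. Nothing else in the molecule differs. The change therefore sits directly on N9, an atom that gains a bond, and the very atom that receives the migrating group.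

Two questions open up on the board. How high is the barrier in each member? And what do we find at each saddle point around the atom that carries the change?

We begin with the energies. Here the level is ωB97M-V/def2-TZVP//B3LYP-D3(BJ)/def2-SVP in the gas phase, energies are told in electronic energy and a barrier is measured from the reactant at its lowest located minimum, save where something else is named. In the calculation, going from the cyclobutyl member to the 1,3-dioxolan-2-yl member lowers the barrier in electronic energy above the reactant at its lowest located minimum at ωB97M-V/def2-TZVP//B3LYP-D3(BJ)/def2-SVP in the gas phase by 1.9 kcal/mol, from 40.9 kcal/mol to 39.0 kcal/mol.

Now we look at the two transition states, and for those we need our terms. The bond orders are of Wiberg's kind, in the IAO basis and the charges are IAO charges, at B3LYP-D3(BJ)/def2-SVP. The group stands on N9, so our eye goes to C6-N9, and we hold C6-N1 up beside it. Has one of the two bonds moved further than the other in the cyclobutyl member? At the transition state of the cyclobutyl member, C6-N9 and C6-N1 are about equally far along. And with the oxygen-bearing ring in place? C6-N9 and C6-N1 are about equally far along at the transition state of the 1,3-dioxolan-2-yl member. Where on the path does each saddle point stand? The transition state is central in both members. For the remaining measures of the saddle point, the two members are about the same in the mean share of their change in bond order that the two forming and breaking bonds have made, the charge on C6, the charge on N1 and the synchronicity, all at the transition state.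

That leaves the atom that carries the change. What charge sits on N9 in each member? In the optimised structures, the charge on N9 at the transition state of the 1,3-dioxolan-2-yl member, -0.30 e, is more negative than that at the transition state of the cyclobutyl member, -0.25 e.

Where does the step end, with the propanoyl group on its new nitrogen? As computed, the reaction energy in electronic energy between the reactant and the product, each at its lowest located minimum at ωB97M-V/def2-TZVP//B3LYP-D3(BJ)/def2-SVP in the gas phase for the 1,3-dioxolan-2-yl member, 6.0 kcal/mol, is higher than that for the cyclobutyl member, 2.9 kcal/mol.

We can also read the same pair of barriers with the method used for the geometries. There, the barrier in electronic energy above the reactant at its lowest located minimum at B3LYP-D3(BJ)/def2-SVP in the gas phase for the 1,3-dioxolan-2-yl member, 37.1 kcal/mol, is lower than that for the cyclobutyl member, 40.3 kcal/mol.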